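I start with what the forecaster could see: the structures, the bonds that change, the level and the medium. It saw no number of the calculation. So I read the drawing first, as it did. The step is `C/[N+:1]([CH2-:9])=[CH:7]/[C:3](C)=O.C[C:2]#[C:4]CC#N>>C[N:1]1[CH2:9][C:2](C)=[C:4](CC#N)[C@@H:7]1[C:3](C)=O`.

As drawn, from left to right, this step is a 1,3-dipolar cycloaddition of an azomethine ylide to an alkyne.

Partner A is `[CH2-:9]/[N+:1](C)=[CH:7]\[C:3](C)=O`, which bears N1, C3, C7 and C9, and partner B is `C[C:2]#[C:4]CC#N`, which bears C2 and C4.

I go through the atoms. C9 is a bare methylene end. C7 carries the acetyl group, and C3 is the carbonyl carbon of that group. C2 carries a methyl group. C4 carries a cyanomethyl arm, with the cyano group one saturated carbon away from the triple bond. Two bonds form: C7-C4 and C9-C2. C4-C2 is drawn triple on the left and double on the right, and N1-C7 goes from double to single. The product holds a five-membered ring.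

Now I follow the forecaster, height first. The forecaster reasoned that the methyl and cyanomethyl groups would polarize the triple bond only weakly. It reasoned that the alkyne would be a poor electron acceptor. The forecaster thought that the acetyl group would stabilize the ylide and make it costlier to distort. It concluded that the barrier should be pushed up from both sides.

Next come the lengths. The forecaster reasoned that C9-C2 would be the shorter forming bond because C9 should be the richer terminus and the group on C2 should count as the smaller. It reasoned that C7-C4 would stay longer because the acetyl group should deactivate C7 and the arm on C4 should count as the larger.

Last comes the look of the saddle point. The forecaster pictured the alkyne still close to linear there. It concluded that the transition state would be central.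

I have the expectations. I turn to the calculation and take each item in the same sequence. How high is the climb? The level is ωB97M-V/def2-TZVP//B3LYP-D3(BJ)/def2-SVP in the gas phase, the energies are given in electronic energy and a barrier is counted from the complex of the two partners, unless something else is named. The calculation gives a 14.6 kcal/mol barrier above the complex of the two partners, in electronic energy at ωB97M-V/def2-TZVP//B3LYP-D3(BJ)/def2-SVP in the gas phase. The blind forecast of 16.0 kcal/mol for the barrier in electronic energy above the complex of the two partners at ωB97M-V/def2-TZVP//B3LYP-D3(BJ)/def2-SVP in the gas phase turned out 1.4 kcal/mol too high, which counts as a hit.

I go on to the far end of the path. The whole step comes with a reaction energy that comes to -63.2 kcal/mol between the minima at the two ends of the path, in electronic energy at ωB97M-V/def2-TZVP//B3LYP-D3(BJ)/def2-SVP in the gas phase.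

What does each partner pay at the saddle point? The electronic distortion energy of partner B at B3LYP-D3(BJ)/def2-SVP in the gas phase, 12.1 kcal/mol, is larger than that of partner A, 9.0 kcal/mol. Against that cost stands an electronic interaction energy of -19.4 kcal/mol between the two distorted partners at the transition state at B3LYP-D3(BJ)/def2-SVP in the gas phase.

How do the bonds move along the path? Along the path the bonds change in one stage.

I stop at the saddle point and measure the first forming bond. The optimised structure has C9-C2 measuring 2.27 Å at the transition state. The forecast of 2.20 Å for C9-C2 turned out 0.07 Å too short, which counts as a hit.

Now the second forming bond. Here I read C7-C4 measuring 2.51 Å. The forecast of 2.38 Å for C7-C4 turned out 0.13 Å too short, which counts as a hit.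

I want the finished ring for scale. The product has C9-C2 measuring 1.51 Å at the product end of the path and C7-C4 measuring 1.52 Å.

Lengths alone leave one question open, so I move to bond orders and charge. Charges are IAO charges and bond orders are Wiberg bond orders in the IAO basis, at B3LYP-D3(BJ)/def2-SVP. At the saddle point I find a bond order of 0.29 for C9-C2 at the transition state and a bond order of 0.20 for C7-C4. Between the alkyne carbons stands a bond order of 2.50 for C4-C2. Inside partner A I find a bond order of 1.38 for C9-N1 and a bond order of 1.16 for C7-C3.

Which way does charge move? I check the frontier orbitals. The gap from the HOMO of partner A to the LUMO of partner B at B3LYP-D3(BJ)/def2-SVP, 5.5 eV, is smaller than the gap from the HOMO of partner B to the LUMO of partner A at B3LYP-D3(BJ)/def2-SVP, 6.2 eV. At the saddle point, partner A has given up 0.11 e of charge at the transition state, and partner B has taken up 0.11 e of charge at the transition state.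

One question remains: how far have the two forming bonds come? They show a synchronicity of 0.82 at the transition state. C9-C2 stands at 28% of its change in bond order at the transition state, and C7-C4 stands at 20% of its change in bond order. The two forming bonds have made 24% of their change in bond order on average. The blind forecast that the transition state would be central does not hold: the saddle point is early.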